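How high is the barrier of the step below, and what does that figure become as the kind of energy changes?

In `CC/[CH:3]=[N+:1](/C)[CH2-:2].C[CH:6]=[CH2:5]>>CC[C@H:3]1[N:1](C)[CH2:2][CH2:5][C@@H:6]1C`, an ethyl group sits on C3, a methyl group sits on N1, and C2 is a methylene end with the formal negative charge, while N1 carries the formal positive charge. On the other molecule a methyl group sits on C6, and C5 is a methylene end. C3-C6 and C2-C5 are the two new bonds; C3-N1 drops to a single bond, and C6-C5 drops to a single bond. The atoms N1, C2, C5, C6 and C3 close a ring of five atoms, with the ethyl group on C3 and the methyl group on C6 as neighbours on that ring. The step drawn here, read from left to right, is a 1,3-dipolar cycloaddition of an azomethine ylide to an alkene.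

How high does the saddle point stand above the two separated molecules? Does that height keep its value once vibrations enter? And what does the choice of standard state do to it?

What follows is electronic energy at ωB97M-V/def2-TZVP on geometries from B3LYP-D3(BJ)/def2-SVP in the gas phase wherever nothing else is named, with each barrier counted from the separated molecules. The starting point is a barrier in electronic energy above the separated molecules at ωB97M-V/def2-TZVP//B3LYP-D3(BJ)/def2-SVP in the gas phase that comes to 2.9 kcal/mol.

Zero-point energy is the energy that the vibrations of a molecule keep even at absolute zero. With this term included, the step has a barrier in electronic energy with zero-point energy above the separated molecules at ωB97M-V/def2-TZVP//B3LYP-D3(BJ)/def2-SVP in the gas phase that comes to 5.3 kcal/mol. Read as a shift, going from electronic energy to electronic energy with zero-point energy at B3LYP-D3(BJ)/def2-SVP in the gas phase raises the barrier, counted from the separated molecules, by 2.5 kcal/mol.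

Enthalpy is the next kind, and here the step has a barrier in enthalpy above the separated molecules at ωB97M-V/def2-TZVP//B3LYP-D3(BJ)/def2-SVP in the gas phase that comes to 4.3 kcal/mol. Read the same way, going from electronic energy to enthalpy at B3LYP-D3(BJ)/def2-SVP in the gas phase raises the barrier, counted from the separated molecules, by 1.4 kcal/mol.

Free energy then enters, and the calculation arrives at a barrier in free energy (harmonic, 1 atm) above the separated molecules at ωB97M-V/def2-TZVP//B3LYP-D3(BJ)/def2-SVP in the gas phase that comes to 18.3 kcal/mol. As a shift, going from electronic energy to free energy (harmonic, 1 atm) at B3LYP-D3(BJ)/def2-SVP in the gas phase raises the barrier, counted from the separated molecules, by 15.5 kcal/mol. The treatment of the low modes comes next, with a barrier in free energy (low modes after Grimme, 1 atm) above the separated molecules at ωB97M-V/def2-TZVP//B3LYP-D3(BJ)/def2-SVP in the gas phase that comes to 18.3 kcal/mol. In shift form, going from electronic energy to free energy (low modes after Grimme, 1 atm) at B3LYP-D3(BJ)/def2-SVP in the gas phase raises the barrier, counted from the separated molecules, by 15.4 kcal/mol.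

The standard state is the last choice on this ladder. Changing it leads to a barrier in free energy (harmonic, 1 M) above the separated molecules at ωB97M-V/def2-TZVP//B3LYP-D3(BJ)/def2-SVP in the gas phase that comes to 16.4 kcal/mol. Counted as a shift, going from electronic energy to free energy (harmonic, 1 M) at B3LYP-D3(BJ)/def2-SVP in the gas phase raises the barrier, counted from the separated molecules, by 13.6 kcal/mol. The same change, made with the low modes treated after Grimme, leads to a barrier in free energy (low modes after Grimme, 1 M) above the separated molecules at ωB97M-V/def2-TZVP//B3LYP-D3(BJ)/def2-SVP in the gas phase that comes to 16.4 kcal/mol. Its shift form is this clause: going from electronic energy to free energy (low modes after Grimme, 1 M) at B3LYP-D3(BJ)/def2-SVP in the gas phase raises the barrier, counted from the separated molecules, by 13.5 kcal/mol.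

The path shows a reaction energy in electronic energy between the minima at the two ends of the path at B3LYP-D3(BJ)/def2-SVP in the gas phase that comes to -60.3 kcal/mol. The path also shows a reaction energy in electronic energy between the minima at the two ends of the path at ωB97M-V/def2-TZVP//B3LYP-D3(BJ)/def2-SVP in the gas phase that comes to -66.3 kcal/mol.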